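How far is the barrier of a step like this one corrected, and what margin do I keep on the next one?

Begin with the drawing: `C=[CH:1][C:3](C)=[C:2](N)[NH2:7]>>C[C:3]#[C:2]N.C=[CH:1][NH2:7]`. In the reactant, C2 carries two amino groups, one of them N7 with its two hydrogens, and a double bond joins C2 to C3. C3 carries a methyl group and is also joined to C1, the inner carbon of a vinyl group that ends in a methylene. A carbon-nitrogen bond forms, a carbon-carbon bond breaks, a carbon-nitrogen bond breaks and a carbon-carbon double bond becomes a triple bond: this pattern the step shares with the other members of its class, steps that start from one molecule, all from a public data set, all recomputed at one level. The sorting looks at the changing bonds and at which of them share an atom, at nothing beyond in the molecule; the members hold up to 10 non-hydrogen atoms.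

In this molecule, N7-C1 forms between the amino nitrogen on C2 and the vinyl carbon on C3. C3-C1 breaks, and C2-N7 breaks. At the saddle point, C1, C3, C2 and N7 make up a ring of four atoms. C2-C3 rises to a triple bond. The products are two separate molecules. In `C[C:3]#[C:2]N`, the new triple bond links C3, which bears the methyl group, to C2, which bears the other amino group. In `C=[CH:1][NH2:7]`, the vinyl carbon C1 now bears N7 as its amino group.

One level throughout, B3LYP-D3(BJ)/def2-SVP, gas phase, geometries and harmonic frequencies included; in this class one molecule passes through the saddle point; each barrier is taken from the minimum at the reactant end of the path. Vibrations keep half a quantum each even at absolute zero: the zero-point energy; its change on the way to the saddle point goes into the barrier. -2.4 kcal/mol: that is the correction of this step, whose barrier is 97.2 kcal/mol in electronic energy and 94.8 kcal/mol with zero-point energy. Among 50 steps of this class the correction runs from -3.8 kcal/mol to -2.2 kcal/mol in four cases of five, with -2.8 kcal/mol as its median; the step told here lies inside that range. An estimate for a further step of the class: its electronic barrier with 2.8 kcal/mol taken off, give or take 1.0 kcal/mol; at least four counted steps in five bear that out. The rule's answer for this step is 94.4 kcal/mol, the calculated barrier 94.8 kcal/mol; they part by 0.4 kcal/mol: inside the margin.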